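`C/[N:9]=[N+:8](\C)[N-:4]C(=O)CC#N.CO[C:1]#[CH:2]>>CO[C:1]1=[CH:2][N:9](C)[N:8](C)[N:4]1C(=O)CC#N`

`C/[N:9]=[N+:8](\C)[N-:4]C(=O)CC#N.C[C:1]#[CH:2]>>C[N:9]1[N:8](C)[N:4](C(=O)CC#N)[C:1](C)=[CH:2]1`

Each of the two reactions drawn here, read from left to right, is a 1,3-dipolar cycloaddition of an azimine to an alkyne.

The single change between the two structures is the group on C1 of the alkyne: the methoxy member carries a methoxy group there, through its oxygen, and the methyl member a methyl group, through its carbon. The alkyne is thus methoxyacetylene in the methoxy member and propyne in the methyl member. In both, C2 is the terminal alkyne carbon and bears one hydrogen. The azimine is the same molecule in both members, an open chain of three nitrogens. N9 carries a methyl group and is double-bonded to N8; N8 carries a second methyl group and the formal positive charge; N4 carries the formal negative charge and a cyanoacetyl group. In each reaction, N9-C2 forms and N4-C1 forms. No bond breaks in the drawing. N9-N8 drops to a single bond, and C2-C1 drops from a triple to a double bond. The changed group therefore sits directly on C1, an atom that gains a bond. Each product is a neutral ring of five atoms: N9, N8, N4, C1 and C2. In it, the changed group stands on C1, next to the cyanoacetyl-bearing N4, and the hydrogen stands on C2, next to N9.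

Two barriers that lie 1.0 kcal/mol or less apart count as too close to call; both members' barriers are counted from the separated molecules; every barrier below is an electronic energy at B3LYP-D3(BJ)/def2-SVP; each structure is the one optimised in the gas phase, with the solvent model added by a single-point calculation.

The methoxy member's barrier stands at 3.6 kcal/mol and the methyl member's at 5.8 kcal/mol in the gas phase; the methoxy member's is the lower by 2.2 kcal/mol.

The methoxy member comes to a barrier of 6.6 kcal/mol in a conductor-like polarizable continuum model of toluene, the methyl member to one of 8.1 kcal/mol; the gap is 1.5 kcal/mol, and the lower barrier is the methoxy member's.

The methoxy member's barrier moves by +3.0 kcal/mol from the gas phase to the conductor-like model of toluene, the methyl member's by +2.3 kcal/mol: the gap (the methyl member's barrier less the methoxy member's) goes from +2.2 kcal/mol to +1.5 kcal/mol and so moves by 0.7 kcal/mol.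

Among 532 counted pairs that 359 reactions of the class form, a barrier's move has a median size of 2.0 kcal/mol, a gap's move one of 0.6 kcal/mol, and eight of ten gaps move by no more than 1.2 kcal/mol; where the gap is called in the gas phase, in 355 pairs, the order holds in the conductor-like model of toluene in 325, turns in 2 and is too close to call in 28; this pair is among those counted.

As for a further pair of this class, carry the gap over from the gas phase to the conductor-like model of toluene unchanged and allow 1.2 kcal/mol, which covers eight cases of ten; against a gap's 0.6 kcal/mol, a barrier's own median move is 2.0 kcal/mol: twice as much or more; the 1.2 kcal/mol comes from the spread of the gaps' moves and says nothing of the error of the continuum model.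

This pair's own move of the gap, 0.7 kcal/mol, lies within the 1.2 kcal/mol that covers eight cases of ten; the methoxy member has the lower barrier in the gas phase and in the conductor-like model of toluene alike: the order holds.

How often such an estimate holds was counted on some computed cases of the class; for further cases it may hold less often.

Outside that comparison, on the same geometries, the more reliable ωB97M-V/def2-TZVP gives gas-phase barriers of 11.3 kcal/mol for the methoxy member and 12.1 kcal/mol for the methyl member. By those values the two barriers are too close to rank. In toluene, by the same solvent shifts as above, they become 14.3 kcal/mol for the methoxy member and 14.4 kcal/mol for the methyl member, so there the two barriers are too close to rank.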